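`Clc1cccc([C:2]2=[CH:9][C@@H:8]3O[C@H:7]2[CH:5]=[CH:3]3)c1`

A chlorophenyl group, its chlorine meta to the point of attachment, sits on C2, and C2 is bonded to the bridgehead carbon C7 in the reactant of the step `Clc1cccc([C:2]2=[CH:9][C@@H:8]3O[C@H:7]2[CH:5]=[CH:3]3)c1>>Clc1cccc(-[c:2]2[cH:9][cH:8]o[cH:7]2)c1.[CH:3]#[CH:5]`. As drawn, from left to right, this step is a retro-Diels-Alder loss of an alkyne from a 7-oxanorbornadiene to a furan.

The reactant `Clc1cccc([C:2]2=[CH:9][C@H:8]3[CH:3]=[CH:5][C@@H:7]2O3)c1` is a bicycle of seven ring atoms: a six-membered carbon ring spanned by one oxygen bridge between C7 and C8. Each of these two bridgehead carbons bears one hydrogen and the oxygen. Two carbon bridges link them. In the first, C2 and C9 share a double bond; C2 carries the chlorophenyl group and is bonded to C7, while C9 carries one hydrogen and is bonded to C8. In the second, C5 and C3 share a double bond, each of them carries one hydrogen, and C5 is bonded to C7 while C3 is bonded to C8. The substituent therefore stands on the bridge that remains in the ring, and the bridge that departs is unsubstituted.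

Two carbon-carbon bonds must break, C8-C3 and C7-C5, each between a bridgehead carbon and the unsubstituted bridge. The two carbon-oxygen bonds at C7 and C8 stay in place, as does the chlorophenyl ring. C3 and C5 leave as acetylene, each with its hydrogen, joined by a triple bond. The five atoms left behind make up a furan ring: written with alternating bonds, C2-C7 and C8-C9 are double bonds and C9-C2 drops to a single bond. The chlorophenyl group now sits on a furan carbon bonded to C7 and C9, and C7, C8 and C9 each bear one hydrogen.

Electronic energies in the gas phase, barriers from the reactant at its lowest located minimum; both levels on geometries from B3LYP-D3(BJ)/def2-SVP. This step's barrier reads 37.0 kcal/mol at B3LYP-D3(BJ)/def2-SVP and 35.3 kcal/mol at B3LYP-D3(BJ)/def2-TZVP, a move by -1.7 kcal/mol. The class's own record, 153 steps computed alike: a median move of -1.6 kcal/mol, eight of ten from -2.4 kcal/mol to -1.2 kcal/mol: this step lies inside that span. Add the class's median to a barrier at B3LYP-D3(BJ)/def2-SVP: in eight of ten or more of these steps the sum lay within 0.8 kcal/mol of the barrier at B3LYP-D3(BJ)/def2-TZVP; on a next step of the class allow for as much. Held against this step: the sum, 35.4 kcal/mol, lies 0.1 kcal/mol from the barrier at B3LYP-D3(BJ)/def2-TZVP, 35.3 kcal/mol: inside the allowance.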